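Six reacting atoms form the ring at the saddle point of `CC(=O)/[CH:6]=[CH:4]/[CH:7]=[CH2:9].C1CC([CH:8]=[O:2])C1>>CC(=O)[C@@H:6]1[CH:4]=[CH:7][CH2:9][C@@H:8](C2CCC2)[O:2]1`: C9, C7, C4 and C6 come from `[CH2:9]=[CH:7]/[CH:4]=[CH:6]/C(C)=O`, C8 and O2 from `[O:2]=[CH:8]C1CCC1`. As drawn, from left to right, this step is a hetero-Diels-Alder reaction of a diene with a heterodienophile. What can the drawn structures tell before any energy enters? Two bonds form, C9-C8 and C6-O2. C7-C4 rises to a double bond. C9-C7 and C4-C6 each drop to a single bond, and C8-O2 drops to a single bond as well. The carbonyl group on C6 and the cyclobutyl group on C8 stay attached, and the product `CC(=O)[C@@H]1C=CC[C@@H](C2CCC2)O1` carries both on its six-membered ring. The saddle point is exo, with the cyclobutyl group as the reference group, and has the carbonyl group on C6 s-cis to the reacting C4-C6 double bond.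

Where do the structures come from? The saddle point and the minima on both sides were optimised at B3LYP-D3(BJ)/def2-SVP. Every other level named below is a single point on those geometries.

That leaves what a drawing cannot tell. How high is the barrier? What energy separates the two sides? What does each further level give for these two numbers?

Here the level is B3LYP-D3(BJ)/def2-SVP in the gas phase, energies are told in electronic energy and a barrier is measured from the separated molecules, save where something else is named. The height of the step comes out as a 21.3 kcal/mol barrier in electronic energy above the separated molecules at B3LYP-D3(BJ)/def2-SVP in the gas phase. The balance of the two sides is a reaction energy that comes to -24.6 kcal/mol in electronic energy between the separate, relaxed molecules of the two sides at B3LYP-D3(BJ)/def2-SVP in the gas phase.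

A sceptic asks next what a second level gives for this saddle point. The single points at PBE0-D3(BJ)/def2-SVP bring a 19.2 kcal/mol barrier in electronic energy above the separated molecules at PBE0-D3(BJ)/def2-SVP//B3LYP-D3(BJ)/def2-SVP in the gas phase. How far apart do these two barriers lie? Set against B3LYP-D3(BJ)/def2-SVP, PBE0-D3(BJ)/def2-SVP//B3LYP-D3(BJ)/def2-SVP lowers the barrier, counted from the separated molecules, by 2.1 kcal/mol; both barriers are in electronic energy in the gas phase. And the balance of the two sides? The same single points yield a reaction energy that comes to -33.5 kcal/mol in electronic energy between the separate, relaxed molecules of the two sides at PBE0-D3(BJ)/def2-SVP//B3LYP-D3(BJ)/def2-SVP in the gas phase.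

A third level remains to be asked, ωB97X-D/def2-SVP. Its single points give a 24.3 kcal/mol barrier in electronic energy above the separated molecules at ωB97X-D/def2-SVP//B3LYP-D3(BJ)/def2-SVP in the gas phase. What separates this barrier from the one at the level of the optimisation? Set against B3LYP-D3(BJ)/def2-SVP, ωB97X-D/def2-SVP//B3LYP-D3(BJ)/def2-SVP raises the barrier, counted from the separated molecules, by 3.0 kcal/mol; both barriers are in electronic energy in the gas phase. The last number still open is the balance of the two sides, and here the calculation has a reaction energy that comes to -31.5 kcal/mol in electronic energy between the separate, relaxed molecules of the two sides at ωB97X-D/def2-SVP//B3LYP-D3(BJ)/def2-SVP in the gas phase.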